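`CO[C@:8]12[CH:1]=[CH:10][C@H:5]([O:7][C:2]1=O)[CH:11]=[C:4]2C(F)(F)F`

In the bridged reactant, C8 carries a methoxy group and is bonded to the carbonyl carbon C2. Its ring neighbour C4 carries the trifluoromethyl group. At the other bridgehead, C5 is bonded to the ring oxygen O7, and O7 is bonded to C2.

The reaction as drawn is `CO[C@:8]12[CH:1]=[CH:10][C@H:5]([O:7][C:2]1=O)[CH:11]=[C:4]2C(F)(F)F>>CO[c:8]1[cH:1][cH:10][cH:5][cH:11][c:4]1C(F)(F)F.O=[C:2]=[O:7]`. The step drawn here, read from left to right, is a retro-Diels-Alder loss of carbon dioxide from the bicyclic adduct of a 2-pyrone and an alkyne.

Which bonds must change? C8-C2 and C5-O7 break, and O7-C2 rises to a double bond in the carbon dioxide that departs. The carbon ring that stays behind has six atoms and ends up as a benzene ring, with the methoxy and trifluoromethyl groups on adjacent carbons.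

What might one expect from these structures? The forecaster reasoned that the product side would gain a benzene ring and a very stable carbon dioxide molecule in exchange for two ordinary single bonds. The reaction should therefore be strongly downhill. The forecaster expected the loss of carbon dioxide to be fairly easy, since the departing molecule would be so stable. The methoxy group on C8 should help somewhat, and the trifluoromethyl group on C4 should retard the step slightly.

How high is the barrier? The level is ωB97M-V/def2-TZVP//B3LYP-D3(BJ)/def2-SVP in the gas phase and the energies are given in electronic energy, unless something else is named; a barrier is counted from the reactant at its lowest located minimum. The calculation gives a barrier in electronic energy above the reactant at its lowest located minimum at ωB97M-V/def2-TZVP//B3LYP-D3(BJ)/def2-SVP in the gas phase that comes to 17.9 kcal/mol. The blind forecast of 25.0 kcal/mol for the barrier in electronic energy above the reactant at its lowest located minimum at ωB97M-V/def2-TZVP//B3LYP-D3(BJ)/def2-SVP in the gas phase lies 7.1 kcal/mol over the calculated value.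

Does the figure depend on the kind of energy? The next step from the bare electronic energy brings in the zero-point term, with a barrier in electronic energy with zero-point energy above the reactant at its lowest located minimum at ωB97M-V/def2-TZVP//B3LYP-D3(BJ)/def2-SVP in the gas phase that comes to 16.5 kcal/mol. The enthalpy of activation is the enthalpy difference between saddle point and reactant: electronic energy plus zero-point and thermal energy plus the pressure-volume term. For this step, enthalpy yields a barrier in enthalpy above the reactant at its lowest located minimum at ωB97M-V/def2-TZVP//B3LYP-D3(BJ)/def2-SVP in the gas phase that comes to 16.5 kcal/mol.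

The harmonic treatment yields a barrier in free energy (harmonic, 1 atm) above the reactant at its lowest located minimum at ωB97M-V/def2-TZVP//B3LYP-D3(BJ)/def2-SVP in the gas phase that comes to 17.0 kcal/mol. Treating the low modes after Grimme brings a barrier in free energy (low modes after Grimme, 1 atm) above the reactant at its lowest located minimum at ωB97M-V/def2-TZVP//B3LYP-D3(BJ)/def2-SVP in the gas phase that comes to 16.6 kcal/mol.

The standard state is the remaining choice. The harmonic treatment then has a barrier in free energy (harmonic, 1 M) above the reactant at its lowest located minimum at ωB97M-V/def2-TZVP//B3LYP-D3(BJ)/def2-SVP in the gas phase that comes to 17.0 kcal/mol, and the Grimme treatment has a barrier in free energy (low modes after Grimme, 1 M) above the reactant at its lowest located minimum at ωB97M-V/def2-TZVP//B3LYP-D3(BJ)/def2-SVP in the gas phase that comes to 16.6 kcal/mol.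

From where is the climb counted? The minimum at the reactant end of the path is a starting point of its own, and from it the calculation has a barrier in electronic energy above the minimum at the reactant end of the path at ωB97M-V/def2-TZVP//B3LYP-D3(BJ)/def2-SVP in the gas phase that comes to 17.9 kcal/mol.

Where does the step lead?

The step has a reaction energy in electronic energy between the minima at the two ends of the path at ωB97M-V/def2-TZVP//B3LYP-D3(BJ)/def2-SVP in the gas phase that comes to -54.8 kcal/mol. The geometry level has a reaction energy in electronic energy between the minima at the two ends of the path at B3LYP-D3(BJ)/def2-SVP in the gas phase that comes to -61.1 kcal/mol. The calculation shows a reaction energy in electronic energy between the separate, relaxed molecules of the two sides at ωB97M-V/def2-TZVP//B3LYP-D3(BJ)/def2-SVP in the gas phase that comes to -50.9 kcal/mol. The blind forecast of -48.0 kcal/mol for the reaction energy in electronic energy between the separate, relaxed molecules of the two sides at ωB97M-V/def2-TZVP//B3LYP-D3(BJ)/def2-SVP in the gas phase lies 2.9 kcal/mol over the calculated value.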